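`COC[C:9]#[C:8][CH2:7][O:5][C:4](OC)=[CH2:1]`

Begin with what sits on the reacting atoms. C4 carries a methoxy group, and it is double bonded to the methylene end C1. Its other oxygen, O5, leads to the methylene C7. C7 is joined to C8, and C8 is triple bonded to C9, which bears a methoxymethyl group. Here is the step as drawn: `COC[C:9]#[C:8][CH2:7][O:5][C:4](OC)=[CH2:1]>>COC[C:9]([CH2:1][C:4](OC)=[O:5])=[C:8]=[CH2:7]`.

The step drawn here, read from left to right, is a propargyl Claisen-type [3,3]-sigmatropic rearrangement to an allene.

What has to change? The C1-C9 bond forms and the O5-C7 bond breaks. C4-O5 rises to a double bond, C1-C4 drops to a single bond, and C7, C8 and C9 end up as the allene. At the transition state the reacting atoms form a ring of six atoms.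

What would you expect from the structures alone? The forecaster reasoned that no charges or radicals would form. It expected the barrier to depend mainly on folding the chain and on bending the linear alkyne. The forecaster argued that the methoxy group on C4 would lower the barrier. It thought the methoxymethyl group on C9 would have a small effect. And the reaction energy? The forecaster reasoned that gaining a carbon-oxygen double bond and a carbon-carbon single bond would be strongly downhill. It expected part of that gain to be spent on turning the alkyne into an allene.

Now you need a convention. Energies are given in electronic energy at ωB97M-V/def2-TZVP//B3LYP-D3(BJ)/def2-SVP in the gas phase and a barrier is counted from the reactant at its lowest located minimum, unless something else is named.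

How high is the climb? The calculation arrives at a barrier that comes to 23.9 kcal/mol in electronic energy above the reactant at its lowest located minimum at ωB97M-V/def2-TZVP//B3LYP-D3(BJ)/def2-SVP in the gas phase. The blind forecast of 27.0 kcal/mol for the barrier in electronic energy above the reactant at its lowest located minimum at ωB97M-V/def2-TZVP//B3LYP-D3(BJ)/def2-SVP in the gas phase came out 3.1 kcal/mol too high.

What happens when you change the method? With the saddle point and the minima on both sides kept as optimised at B3LYP-D3(BJ)/def2-SVP, the barrier in electronic energy above the reactant at its lowest located minimum in the gas phase comes to 19.5 kcal/mol at B3LYP-D3(BJ)/def2-SVP, 20.4 kcal/mol at B3LYP/6-31G(d), 22.8 kcal/mol at M06-2X/6-31G(d), 23.6 kcal/mol at ωB97X-D/6-311+G(d,p) and 23.9 kcal/mol at ωB97M-V/def2-TZVP.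

Go through the comparisons one at a time. Set against B3LYP-D3(BJ)/def2-SVP, B3LYP/6-31G(d)//B3LYP-D3(BJ)/def2-SVP moves the barrier, counted from the reactant at its lowest located minimum, by 0.9 kcal/mol: the two values count as about the same; both barriers are in electronic energy in the gas phase.

The second comparison keeps the same reference. Set against B3LYP-D3(BJ)/def2-SVP, M06-2X/6-31G(d)//B3LYP-D3(BJ)/def2-SVP raises the barrier, counted from the reactant at its lowest located minimum, by 3.3 kcal/mol; both barriers are in electronic energy in the gas phase.

So does the third. Set against B3LYP-D3(BJ)/def2-SVP, ωB97X-D/6-311+G(d,p)//B3LYP-D3(BJ)/def2-SVP raises the barrier, counted from the reactant at its lowest located minimum, by 4.1 kcal/mol; both barriers are in electronic energy in the gas phase.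

Where does the step lead? The path ends with a -45.5 kcal/mol reaction energy in electronic energy between the minima at the two ends of the path at B3LYP-D3(BJ)/def2-SVP in the gas phase. The same two minima carry a -43.2 kcal/mol reaction energy in electronic energy between the minima at the two ends of the path at ωB97M-V/def2-TZVP//B3LYP-D3(BJ)/def2-SVP in the gas phase. The step also has a -40.8 kcal/mol reaction energy in electronic energy between the reactant and the product, each at its lowest located minimum at ωB97M-V/def2-TZVP//B3LYP-D3(BJ)/def2-SVP in the gas phase. The blind forecast of -20.0 kcal/mol for the reaction energy in electronic energy between the reactant and the product, each at its lowest located minimum at ωB97M-V/def2-TZVP//B3LYP-D3(BJ)/def2-SVP in the gas phase came out 20.8 kcal/mol too high.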